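In `C=[C:1]1[O:5][C:9](=O)C[N:7]1O>>O=[C:9]1C[N:7]1O.C=[C:1]=[O:5]`, where N7-C9 has to be made and C9-O5 and N7-C1 have to be broken, how high is the barrier of the step, and what margin belongs on a further step of its class?

A carbon-nitrogen bond forms, a carbon-nitrogen bond breaks, a carbon-oxygen bond breaks and a carbon-oxygen single bond becomes a double bond: this pattern the step shares with the other members of its class, steps that start from one molecule, all from two public data sets, all recomputed at one level. For the class it counts which bonds change and which of them share an atom, nothing else in the molecule; no member has more than 10 non-hydrogen atoms.

The reactant is one neutral molecule, built on a five-membered ring of C1, O5, C9, a methylene carbon and N7. C1 carries an exocyclic methylene group and is bonded to both ring heteroatoms, O5 and N7. C9 is a carbonyl carbon joined to O5, as in a cyclic ester. N7 bears a hydroxyl group. The ring methylene carbon stands between C9 and N7, the two atoms of the new bond. The two ring bonds that break lie on either side of the pair C1 and O5, and that pair leaves the ring as one unit, in which C1-O5 rises to a double bond. At the saddle point the reacting atoms N7, C9, O5 and C1 form a ring of four atoms. In the first product, N7 bears C9 in place of C1 and C9 bears N7 in place of O5, which closes a new three-membered ring with the methylene carbon. The second product is ketene, in which C1 bears double bonds to its methylene carbon and to O5.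

Both barriers count from the minimum at the reactant end of the path, at B3LYP-D3(BJ)/def2-SVP in the gas phase, with geometries and harmonic frequencies of that level; in this class one molecule passes through the saddle point. The energy that vibrations keep at absolute zero, the zero-point energy, differs between starting point and saddle point: that difference is added to the electronic barrier. With zero-point energy the barrier of this step reads 67.3 kcal/mol, in electronic energy 70.4 kcal/mol: they differ by the correction, -3.1 kcal/mol. Four in five of 123 counted steps of the class show a correction from -2.9 kcal/mol to -1.2 kcal/mol, median -1.9 kcal/mol; this step's correction lies under that range. To estimate a further step of this class, take 1.9 kcal/mol off its electronic barrier and expect to be within 1.0 kcal/mol, as for at least four in five counted steps. The rule's answer for this step is 68.5 kcal/mol, the calculated barrier 67.3 kcal/mol; they part by 1.2 kcal/mol: outside the margin.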